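Let us put the drawing on the board and take it slowly: `c1c(ccc(c1)C#N)-c1sc2c(cccc2)c1[CH:6]=[O:4].[C:3](=O)([OH:2])[C@@H]1CCC[N:1]1[C:8]1CCCC[CH:10]=1>>C1/[C:8](=[N+:1]2\[C@H]([C:3]([O-:2])=O)CCC2)[C@H:10]([C@H:6]([OH:4])c2c(sc3c2cccc3)-c2ccc(cc2)C#N)CCC1`

To the forecaster this looked like attack of the enamine carbon C10 on the aldehyde carbon C6, with the acid of the proline unit delivering H2 to O4. The forecaster reasoned that separated charges should be costly in the gas phase. It argued that an alkoxide could not develop alone there and that the acid must act as a real partner at the transition state. The forecaster assumed an alkoxide to be far more basic than a carboxylate and expected the proton to be moving substantially once C6 had pyramidalized. The forecaster judged that carbon-carbon bond formation should be further along than the oxygen-hydrogen transfer. The forecaster expected H2 to be shared but to stay on the side of its donor O2, with H2-O2 stretched and O4-H2 partly formed.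

For the barrier the forecaster expected help from the acid, which should activate the carbonyl group in the reactants. The cyanophenyl substituent should help as well, by making the aldehyde electron-poor. Against that, the aldehyde should give up its conjugation with the benzothiophene ring, and charge separation should carry a cost in the gas phase. The forecaster weighed these effects and named one figure for the electronic barrier.

The change drawn is an addition of a proline enamine to an aldehyde.

We read off the board what the drawing demands. The substrate carries C6 as its aldehyde carbon, and the cyclohexanone proline enamine carries C10, C8, N1 and the acid group with H2 on O2. C6-C10 forms, O4-H2 forms and H2-O2 breaks. C8-C10 becomes single, N1-C8 rises to a double bond and C6-O4 becomes single. In the product N1 bears a positive charge and O2 a negative one.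

Both geometries and energies are those of OrbMol v2, a neural network potential.

The measure is gas-phase electronic energy, from the complex of the two partners.

The computation yields a barrier that comes to 15.5 kcal/mol. Only one starting conformer and arrangement of the partners was followed.

The blind forecast of 14.0 kcal/mol for the barrier lay 1.5 kcal/mol too low.

For the step as a whole we have a reaction energy that comes to -3.4 kcal/mol from the first minimum to the last.

Now we look at the saddle point itself, one bond at a time, beginning with the two carbons. The saddle point has C6-C10 at 1.96 Å in the transition state, and the product has C6-C10 of length 1.57 Å at the product end.

GFN2-xTB yielded the bond orders, of Wiberg's kind.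

At the transition state we find a C6-C10 bond order of 0.45 at the transition state, beside a C6-O4 bond order of 1.39. Around the enamine unit the same picture holds a C8-C10 bond order of 1.29 and an N1-C8 bond order of 1.38. The acid group shows an O2-C3 bond order of 1.26. The proton sits between an H2-O2 bond order of 0.62 and an O4-H2 bond order of 0.21.

We finish at the proton, with its distances to the two oxygens. The reactants have H2-O2 measuring 0.98 Å at the reactant end of the path, and the saddle point has H2-O2 at 1.06 Å in the transition structure.

The forecast of 1.14 Å for H2-O2 was 0.08 Å too long.

On the receiving oxygen, the product has O4-H2 of length 0.98 Å at the end of the path, and the saddle point has O4-H2 at 1.43 Å in the transition structure.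

The guess of 1.30 Å for O4-H2 came out 0.13 Å too short. The potential stands in for ωB97M-V with def2-TZVPD. The energy of the saddle point was lowered by three tenths of a kcal/mol, a shift fitted to DFT on related steps. The electronic energies include no zero-point energy, and a hydrogen moves in this step.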